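The question is which bonds change in the step `[CH:8]#[N+:1][NH-:7].CC(=O)[C:3]1=[CH:2]C(=O)C=CC1=O>>CC(=O)[C@:3]12C(=O)C=CC(=O)[C@H:2]1[CH:8]=[N:1][NH:7]2`, and how high its barrier is.

Two bonds have to be made, C8-C2 and N7-C3, and no bond has to break outright. Two further bonds change their order as drawn: C8-N1 drops to a double bond, and C2-C3 drops to a single bond. N1-N7 is drawn as a single bond on both sides of the arrow.

Start from the open chain. C8 carries one hydrogen and a triple bond to N1, N1 bears a formal plus charge, and N7 carries one hydrogen and a formal minus charge, so the chain is neutral overall, with C8 and N7 as its two ends. The other reactant is a six-membered ring with two ring carbonyl groups and two ring carbon-carbon double bonds. One of these double bonds joins C2 and C3. C3 carries an acetyl group, C2 carries a hydrogen, and each of the two stands next to a ring carbonyl carbon. The second ring double bond bears no label and stays as drawn.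

The two ends of the chain add across C2-C3: C8 bonds to C2, the carbon with the hydrogen, and N7 bonds to C3, the carbon with the acetyl group. The product as drawn has a five-membered ring of C3, C2, C8, N1 and N7, fused to the six-membered ring at C2 and C3. In that new ring C8 keeps its hydrogen, N7 keeps its hydrogen, and the formal charges are gone. C2 and C3 are both stereocentres in the product. The acetyl group and both ring carbonyl groups stay as drawn. At the saddle point the reacting atoms form a ring of five atoms, and a carbonyl group conjugated with the reacting double bond C2-C3 lies s-cis to that bond.

Each number in a solvent rests on single points at the gas-phase geometries, in electronic energy at B3LYP-D3(BJ)/def2-SVP, and is set against the gas phase; the barrier is counted from the complex of the two partners; up to 0.5 kcal/mol counts as about the same. For this step the calculation gives a barrier of 2.4 kcal/mol in the gas phase. With the conductor-like model, acetonitrile lowers the barrier by 0.8 kcal/mol; toluene lowers it by 0.5 kcal/mol: the second counts as about the same as in the gas phase. With SMD, acetonitrile lowers the barrier by 0.7 kcal/mol; toluene lowers it by 0.2 kcal/mol: the second counts as about the same as in the gas phase. For each solvent the two continuum models, the conductor-like one and SMD, give barriers within 0.5 kcal/mol of each other. By charge is meant the IAO charge. The labelled atoms are C8, N1 and N7 of the chain and C2 and C3 of the ring; at them C8-C2 and N7-C3 form, C8-N1 drops to a double bond, C2-C3 drops to a single bond, and N1-N7 is drawn single on both sides. Signs aside, the labelled atoms bear 0.15 e less charge at the transition state than at the reactant end of the path. Take 100 steps computed alike whose labelled atoms bear over 0.10 e less charge, signs aside, at the transition state: acetonitrile in the conductor-like model lowers the barrier in 31 of them, leaves it about the same in 36 and raises it in 33; this step is among the 31 with the lower barrier; in SMD acetonitrile lowers this step's barrier.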